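`C/[CH:8]=[CH:4]/[CH:7]=[CH:3]/Cl.FC(F)[CH:2]=[O:1]>>C[C@@H:8]1[CH:4]=[CH:7][C@H:3](Cl)[C@@H:2](C(F)F)[O:1]1`

`C/[CH:8]=[CH:4]/[CH:7]=[CH:3]/Cl.c1coc([CH:2]=[O:1])n1>>C[C@H:8]1[CH:4]=[CH:7][C@@H:3](Cl)[C@H:2](c2ncco2)[O:1]1`

Taken from left to right as drawn, each of the two reactions is a hetero-Diels-Alder reaction of a diene with a heterodienophile.

Both members start from the same chlorinated diene, with double bonds C8-C4 and C3-C7, a methyl group on C8 and chlorine on C3. Beside it on the left-hand side stands, in each member, an aldehyde with its double bond C2-O1. The right-hand side of each member is one molecule, built around a six-membered ring that runs O1, C2, C3, C7, C4, C8 and back to O1. Two bonds form, in both members alike: C3-C2 forms, and C8-O1 forms. No pair of bonded atoms comes apart. C3-C7 drops to a single bond, C4-C8 drops to a single bond, C2-O1 drops to a single bond, and C7-C4 rises to a double bond. The group that is changed sits on C2. In the difluoromethyl member it is a carbon bearing two fluorines and a hydrogen. In the oxazol-2-yl member it is a five-membered ring holding an oxygen and a nitrogen, attached through the carbon between those two. On the left-hand side this group stands on the aldehyde carbon; on the right-hand side it stands on the ring carbon C2, between O1 and C3, outside the new ring. On both sides, then, it sits directly on an atom whose bonds change.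

Lower means more negative or less positive, and a lower member is named only where the two differ by more than 1.0 kcal/mol; structures are not part of the comparison: reactants and products are those optimised at B3LYP-D3(BJ)/def2-SVP for both levels; the four reaction energies are electronic energies, computed for the gas phase; one definition serves both members: right-hand side less left-hand side, taken between the separate, relaxed molecules of the two sides.

For the reaction energy at B3LYP-D3(BJ)/def2-SVP the calculation returns -32.3 kcal/mol for the difluoromethyl member and -25.5 kcal/mol for the oxazol-2-yl member; the two differ by 6.8 kcal/mol, with the difluoromethyl member the lower.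

At B3LYP-D3(BJ)/def2-TZVP, -24.0 kcal/mol is computed as the reaction energy of the difluoromethyl member, -18.7 kcal/mol as that of the oxazol-2-yl member: the difluoromethyl member is lower in reaction energy by 5.3 kcal/mol.

Subtracting the difluoromethyl member's reaction energy from the oxazol-2-yl member's gives the energy of a formal exchange: the oxazol-2-yl member's reaction forwards, the difluoromethyl member's backwards.

From B3LYP-D3(BJ)/def2-SVP to B3LYP-D3(BJ)/def2-TZVP, +8.3 kcal/mol is the shift of the difluoromethyl member's reaction energy and +6.8 kcal/mol that of the oxazol-2-yl member's: the difference goes from +6.8 kcal/mol to +5.3 kcal/mol, a change of 1.5 kcal/mol.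

The count for this class covers 1,499 pairs built from 1,358 reactions: this change of level shifts a reaction energy by 7.2 kcal/mol and the difference within a pair by 0.5 kcal/mol, median sizes; in eight pairs out of ten the difference changes by at most 1.1 kcal/mol; for the 1,075 pairs that can be ranked at B3LYP-D3(BJ)/def2-SVP, the ranking at B3LYP-D3(BJ)/def2-TZVP is the same in 990, reversed in 3 and too close to call in 82; this pair was itself counted for the class.

Given a further pair from this class, the difference at B3LYP-D3(BJ)/def2-SVP is kept as the estimate at B3LYP-D3(BJ)/def2-TZVP, with 1.1 kcal/mol either way covering eight cases out of ten; the ranking is kept in 990 of 1,075 ranked pairs; one reaction energy alone shifts by 7.2 kcal/mol in the median, at least double the 0.5 kcal/mol of a difference; what is measured is the change of level, not the error of either level.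

In this pair the difference changes by 1.5 kcal/mol, outside the rule's 1.1 kcal/mol; at B3LYP-D3(BJ)/def2-SVP as at B3LYP-D3(BJ)/def2-TZVP, the lower reaction energy belongs to the difluoromethyl member.

How often such an estimate holds was counted on some computed cases of the class; for further cases it may hold less often.

The reaction energies are better taken from ωB97M-V/def2-TZVP, which on the same geometries gives -32.3 kcal/mol for the difluoromethyl member and -28.8 kcal/mol for the oxazol-2-yl member.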